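`C[C:4]#[N+:7][CH2-:9].C[C:2]#[C:8]c1cccc([N+](=O)[O-])c1`

The two bonds to be made are C4-C8 and C9-C2, and none has to be broken outright, in the reaction `C[C:4]#[N+:7][CH2-:9].C[C:2]#[C:8]c1cccc([N+](=O)[O-])c1>>C[C:4]1=[N:7][CH2:9][C:2](C)=[C:8]1c1cccc([N+](=O)[O-])c1`. The step drawn here, read from left to right, is a 1,3-dipolar cycloaddition of a nitrile ylide to an alkyne. The nitrile ylide `[CH2-:9][N+:7]#[C:4]C` offers three reacting atoms in a chain: C4, N7 and C9. C4 carries a methyl group and a triple bond to N7. N7 bears the formal positive charge and a single bond to C9, and C9 is a methylene end with the formal negative charge. The alkyne `C[C:2]#[C:8]c1cccc([N+](=O)[O-])c1` has its triple bond between C2 and C8. C2 carries a methyl group, and C8 carries a phenyl ring in which the nitro group stands meta to the ring carbon bonded to C8. The new bond C4-C8 joins the methyl-bearing carbon of the ylide to the aryl-bearing carbon of the alkyne. The new bond C9-C2 joins the methylene end to the methyl-bearing carbon of the alkyne. C8-C2 is a triple bond in the alkyne and a double bond in the product `C[C:4]1=[N:7][CH2:9][C:2](C)=[C:8]1c1cccc([N+](=O)[O-])c1`. In that product N7 is doubly bonded to C4 and singly bonded to C9, and neither N7 nor C9 carries a formal charge. The ring of the product has five atoms, in the sequence C4, N7, C9, C2, C8. The zero of every barrier is the separated molecules; every structure stays as optimised in the gas phase; a solvent model changes the energy alone; the barriers told here are electronic energies, all at B3LYP-D3(BJ)/def2-SVP. For this step the calculation gives a barrier of 5.0 kcal/mol in the gas phase and of 6.1 kcal/mol in a conductor-like polarizable continuum model of toluene; that makes a shift of +1.1 kcal/mol. Across the 305 steps counted in this class, the shifts centre on a median of +1.0 kcal/mol, with eight of ten inside +0.6 kcal/mol to +1.4 kcal/mol; this step, itself counted, lies within that span. Turning to a further step of this class, the barrier in the conductor-like model of toluene is estimated as the one in the gas phase plus 1.0 kcal/mol, the margin being 0.4 kcal/mol, the farthest that the span runs from its median; such a margin leaves the continuum model's own error aside. Carried out on this step, the rule gives 5.0 kcal/mol plus 1.0 kcal/mol, that is 6.0 kcal/mol; the barrier computed in the conductor-like model of toluene is 6.1 kcal/mol; the two lie 0.1 kcal/mol apart, inside the margin; with nothing added the gap would be 1.1 kcal/mol.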